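Begin at the reactant end of the path, before any bond has started to change. Two small molecules lie side by side there, `CCC=C=O` and `COC=C=O`, and the whole step, with its reacting atoms labelled, runs like this: `CCC=[C:8]=[O:5].CO[CH:7]=[C:2]=O>>CC/C=[C:8]1\[O:5][C:2](=O)[C@@H:7]1OC`. As drawn, from left to right, this step is a [2+2] cycloaddition of two ketenes to a 4-alkylidene beta-lactone (the diketene type).

Now take the two molecules one at a time. What does the left-hand one bring? It is a ketene with an ethyl group on its terminal carbon. That terminal carbon also holds a hydrogen and is double-bonded to C8, and C8 is double-bonded to O5. So C8 is the central carbon of the ketene, and O5 is its oxygen.

And the right-hand one? It is a ketene too, with a methoxy group where the other has its ethyl group. Its terminal carbon, C7, holds that methoxy group and one hydrogen. C7 is double-bonded to C2, the central carbon, and C2 carries an unlabelled oxygen that stays double-bonded to it on both sides of the arrow.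

Which atoms meet? Read the product and you see C7 joined to C8, so C7-C8 forms. You also see C2 joined to O5, so C2-O5 forms. Those are the two new bonds. What happens to the old ones? C7-C2 drops to a single bond, and C8-O5 drops to a single bond. Nothing comes apart: every atom of both ketenes stands in the product.

Now walk around the product from C8 to O5, on to C2, on to C7 and back to C8. You have made a ring of four atoms.

What does that ring carry? C8 bears a double bond outside the ring, to the carbon with the ethyl group and the hydrogen, and that double bond is drawn on both sides of the arrow. C2 is now a carbonyl carbon, and with O5 it forms the ester group of the lactone. C7 bears the methoxy group and a hydrogen. The product as drawn has a defined configuration at C7 and a defined geometry at the double bond outside the ring. So the methoxy group stands directly on an atom of the new bond C7-C8, and the ethyl group stands on the carbon next to C8.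

How far a bond has come means the share that it has made of its change in Wiberg bond order between the path's two ends; energies are electronic, at B3LYP-D3(BJ)/def2-SVP, in the gas phase, counted from the complex of the two partners. The barrier comes to 16.7 kcal/mol, the reaction energy to -34.4 kcal/mol. The saddle point in numbers: C7-C8 1.96 Å (bond order 0.39) and C2-O5 2.38 Å (bond order 0.13). There the two forming bonds have come 27% of their way on the mean; in its class, 251 steps computed alike, the median is 33% and eight of ten lie between 26% and 44%: this step lies at the lower edge of that span, within a point of its end. Up to a reaction energy of -30.8 kcal/mol, their median, these steps make up the more downhill half, with saddle points at a median of 28%; the other half at 39%: in this class the bonds have come less far at the saddle points of the more downhill steps; this step is of the more downhill half. Over 87 classes computed alike the classes' saddle points lie at a median of 27% in the most downhill third of the classes, by their median reaction energies (-107.9 kcal/mol to -31.5 kcal/mol), of 39% in the middle third and of 51% in the third at the uphill end (-9.5 kcal/mol to +39.7 kcal/mol); this step's class, at -30.8 kcal/mol, stands in the middle third; for related steps textbooks know this direction, the more downhill the earlier the saddle point, as the Hammond postulate. Over the steps of this step's class the bond in C7-C8's place is the further along at the saddle point in 97 of every 100, the one in C2-O5's place in 0; in 3 the two are level or no call can be made; in this step C7-C8 is the further along. Within 11 points of the median of this step's class: there lie eight of ten or more of its steps, and so much a next step of the class has to allow for; less far the more downhill that next step is.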